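In `N#C[C:3]1(C#N)[CH2:6][N:2]1c1ccc(C(=O)C(F)(F)F)cc1>>N#C[C-:3](C#N)[N+:2](c1ccc(C(=O)C(F)(F)F)cc1)=[CH2:6]`, C3-C6 breaks and N2-C6 rises to a double bond. Nothing is formed between atoms that were apart, and no second molecule takes part. The reactant `N#C[C:3]1(C#N)[CH2:6][N:2]1c1ccc(C(=O)C(F)(F)F)cc1` is an aziridine, a three-membered ring of one nitrogen and two carbons. The ring nitrogen is N2, and it carries an aryl ring whose para position bears a trifluoroacetyl group. The ring carbon C3 carries two cyano groups and no hydrogen, while C6 is a methylene carbon with two hydrogens. Each of N2, C3 and C6 is bonded to the other two, and of these three ring bonds only the one between the two carbons is lost, so the ring opens. N2 keeps its single bond to C3 as drawn.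

The product `[CH2:6]=[N+:2](c1ccc(C(=O)C(F)(F)F)cc1)[C-:3](C#N)C#N` is an open chain of the same three atoms with N2 in the middle. C6 is now a terminal methylene carbon whose one heavy neighbour is N2. N2 has three neighbours on both sides of the arrow: C3, C6 and the aryl carbon. C3 has four bonded neighbours in the reactant and three in the product: N2 and the two cyano carbons. The product as drawn bears a formal plus on N2 and a formal minus on C3, and the molecule as a whole stays neutral. Read as electron pairs on the drawn structures, the pair of the broken carbon-carbon bond ends up as a lone pair on C3, and the lone pair on N2 supplies the second bond between N2 and C6. The aryl ring, the trifluoroacetyl group and both cyano groups stand unchanged on the two sides, and the atom count is the same: one molecule rearranges.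

Energies are electronic, at B3LYP-D3(BJ)/def2-SVP; the barrier is counted from the minimum at the reactant end of the path; each number in a solvent rests on single points at the gas-phase geometries and is set against the gas phase; 0.5 kcal/mol or less counts as about the same. For this opening of the ring the calculation finds a barrier of 25.1 kcal/mol in the gas phase. Acetonitrile lowers the barrier by 2.1 kcal/mol in the conductor-like model and lowers it by 1.9 kcal/mol in SMD. Toluene lowers the barrier by 0.9 kcal/mol in the conductor-like model and lowers it by 1.2 kcal/mol in SMD. Acetonitrile leaves the barrier 1.2 kcal/mol below where toluene leaves it, both in the conductor-like model. The charges are IAO charges. The labelled atoms are N2, the ring nitrogen bearing the aryl ring, C3, the carbon bearing the two cyano groups, and C6, the methylene carbon; at them C3-C6 breaks and N2-C6 rises to a double bond. Signs aside, the labelled atoms bear 0.15 e less charge at the transition state than at the reactant end of the path. In every 100 steps computed alike whose labelled atoms bear over 0.10 e less charge, signs aside, at the transition state, acetonitrile in the conductor-like model lowers the barrier in 31, raises it in 33 and leaves it about the same in 36: this step belongs to the 31 with the lower barrier; in SMD acetonitrile lowers this step's barrier. With the geometries unchanged, a better level, ωB97M-V/def2-TZVP, gives this step a gas-phase barrier of 33.5 kcal/mol.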